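`C[C:6]#[N+:5][O-:8].N#CC[N:7]=[CH2:1]`

The one change sits on C6: a methyl group in `CC#[N+][O-]`, a hydrogen in `C#[N+][O-]`. The other reactant is `[CH2:1]=[N:7]CC#N` in both reactions, with its methylene end C1 doubly bonded to N7 and a short arm on N7 that ends in a cyano group. Drawn out for the methyl member, the reaction is `C[C:6]#[N+:5][O-:8].N#CC[N:7]=[CH2:1]>>C[C:6]1=[N:5][O:8][CH2:1][N:7]1CC#N`. Two new bonds form, C6-N7 and O8-C1, and a ring of five atoms closes in the product. N7-C1 drops to a single bond. C6 takes on one of the new bonds, so the varied group stands right on a reacting atom, one that gains a bond.

A few things are worth asking before anyone picks a substrate. What does swapping hydrogen for methyl on that carbon do to the barrier? What charge do C6 and N7 carry once the bonds start to form? Do the two new bonds change as evenly in both cases, and where does each step end?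

Start with the barrier. Energies are given in electronic energy at ωB97M-V/def2-TZVP//B3LYP-D3(BJ)/def2-SVP in the gas phase, unless something else is named, and a barrier is counted from the separated molecules. The calculation finds that from the hydrogen member to the methyl member the barrier in electronic energy above the separated molecules at ωB97M-V/def2-TZVP//B3LYP-D3(BJ)/def2-SVP in the gas phase goes down by 2.9 kcal/mol, from 12.2 kcal/mol to 9.3 kcal/mol.

Next comes the transition state of each member. The charges are IAO charges and the bond orders are of Wiberg's kind, in the IAO basis, at B3LYP-D3(BJ)/def2-SVP. For the timing along the path, the transition state is early in both members.

The varied group is attached to C6. The bond to look at next is C6-N7, which ties that carbon to the nitrogen of the other reactant. What charge does the carbon carry as this bond forms? In the computed structures, the charge on C6 at the transition state of the hydrogen member, -0.09 e, is more negative than that at the transition state of the methyl member, 0.10 e. And its new neighbour, N7? There, the charge on N7 at the transition state of the methyl member, -0.26 e, is more negative than that at the transition state of the hydrogen member, -0.23 e.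

The second new bond is O8-C1, and both of its atoms stand one atom away from C6 in the ring. Turning to that end of the ring, the two members are about the same in the mean share of their change in bond order that the two forming bonds have made, the charge on O8 and the charge on C1, all at the transition state.

How evenly do C6-N7 and O8-C1 change? The synchronicity at the transition state of the methyl member, 0.91, is larger than that at the transition state of the hydrogen member, 0.81.

Where does the step end? The ring is drawn with C6 doubly bonded to N5, the oxygen on N5, and the methylene carbon between O8 and N7: `CC1=NOCN1CC#N` for the methyl member, `N#CCN1C=NOC1` for the hydrogen member. For the whole step from reactants to ring, the reaction energy in electronic energy between the separate, relaxed molecules of the two sides at ωB97M-V/def2-TZVP//B3LYP-D3(BJ)/def2-SVP in the gas phase for the methyl member, -45.9 kcal/mol, is lower than that for the hydrogen member, -44.1 kcal/mol.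

For a last look at the barrier, the barrier in electronic energy above the separated molecules at B3LYP-D3(BJ)/def2-SVP in the gas phase for the methyl member, 5.8 kcal/mol, is lower than that for the hydrogen member, 8.4 kcal/mol.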